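`C[CH:2]=[C:7]=O.O=[N+]([O-])c1cccc([CH:5]=[O:3])c1`

Groups at the reacting atoms, as drawn: a methyl group on C2, and on C5 a benzene ring that carries a nitro group meta to the ring carbon bearing C5, in `C[CH:2]=[C:7]=O.O=[N+]([O-])c1cccc([CH:5]=[O:3])c1>>C[C@H:2]1[C:7](=O)[O:3][C@H:5]1c1cccc([N+](=O)[O-])c1`. As drawn, from left to right, this step is a [2+2] cycloaddition of a ketene with a carbonyl compound to a beta-lactone. The ketene partner is methylketene, `C[CH:2]=[C:7]=O`. C2 bears the methyl group and one hydrogen and is double-bonded to C7. C7 is the central carbon of the cumulated unit: it has a double bond to C2 on one side and a double bond to its own unlabelled oxygen on the other, and it carries no further substituent. The carbonyl partner is the aldehyde `O=[N+]([O-])c1cccc([CH:5]=[O:3])c1`. C5 bears one hydrogen and the nitro-substituted ring and is double-bonded to O3, and O3 has no other neighbour. Two bonds form between the partners. C2-C5 is a new bond that joins the methyl-bearing carbon of the ketene to the aldehyde carbon. C7-O3 is a new bond that joins the central ketene carbon to the aldehyde oxygen. The pairing is carbon to carbon at one end and carbon to oxygen at the other. C2-C7 drops to a single bond. C5-O3 drops to a single bond. New in the product `C[C@H:2]1[C:7](=O)[O:3][C@H:5]1c1cccc([N+](=O)[O-])c1` is a four-membered ring, running C2, C7, O3, C5 in turn. C7 now bears the ring oxygen O3 and its unlabelled carbonyl oxygen, C2 now bears C5 beside its methyl group and hydrogen, and C2 and C5 are both drawn as stereocentres. Gas phase, electronic energies, barriers from the separated molecules; the geometries come from B3LYP-D3(BJ)/def2-SVP. At B3LYP-D3(BJ)/def2-SVP this step's barrier is 18.3 kcal/mol, at B3LYP-D3(BJ)/def2-TZVP 21.2 kcal/mol: a move by +2.9 kcal/mol. Among the 357 steps of its class computed alike the median move is +3.0 kcal/mol; between +2.2 kcal/mol and +4.1 kcal/mol lie eight of ten: this step lies inside that span. Add the class's median to a barrier at B3LYP-D3(BJ)/def2-SVP: in eight of ten or more of these steps the sum lay within 1.1 kcal/mol of the barrier at B3LYP-D3(BJ)/def2-TZVP; on a next step of the class allow for as much. For this step the sum is 21.3 kcal/mol and the barrier at B3LYP-D3(BJ)/def2-TZVP 21.2 kcal/mol: 0.1 kcal/mol apart, within the allowance.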